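Notes for later. `C[C@H:2]1[O:6]C[C@H:11]1O>>C[C-:2]=[O+:6]C[CH2:11]O` is the first reaction, and `N/[N:12]=[C:9](\O)[C:1](=[O:10])[OH:7]>>N[N:12]([OH:7])[C:9](O)=[C:1]=[O:10]` is the second reaction.

Start with the first reaction. One molecule goes in: a four-membered ring built from three carbons and one oxygen, with a methyl group and a hydroxyl group hanging off it. Walking round the ring, C2 carries the methyl group and the hydrogen H2, O6 is bonded to C2, an unlabelled methylene carbon joins O6 to C11, and C11 carries the hydroxyl group and one hydrogen of its own. The ring closes through the bond between C2 and C11. Four bonds change. C2-H2 breaks, and C11-H2 forms, which carries H2 across to the neighbouring ring carbon. C2-C11 breaks too, and that is where the ring opens. C2-O6 rises to a double bond. The product is an open chain: the methyl group still on C2, then O6, then the methylene carbon, then C11 with the hydroxyl group. C11 now holds two hydrogens, the former H2 among them, and C2 holds none. C2 is left with a formal minus charge and O6 with a formal plus charge, a pair of charges absent from the reactant drawing. The hydroxyl group and the methyl group come through with their bonds unchanged. At the transition state three of the four named atoms form a ring, and a bond that changes lies outside it.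

The level is ωB97M-V/def2-TZVP on geometries from B3LYP-D3(BJ)/def2-SVP in the gas phase throughout; each barrier is counted from the minimum at the reactant end of the path. A frequency calculation at B3LYP-D3(BJ)/def2-SVP gives the zero-point and thermal terms; the temperature is 298.15 K. The first reaction's barrier in kcal/mol: electronic energy 97.9; with zero-point energy 94.0; enthalpy 93.9; free energy (harmonic, 1 atm) 94.3; free energy (low modes after Grimme, 1 M) 94.0.

The second reaction starts from an open chain, with no ring anywhere in its drawing. The molecule holds two carbons, two nitrogens and three oxygens. Reading along it, an amino group sits on N12, N12 is double-bonded to C9, C9 carries a hydroxyl group and is joined to C1, and C1 is the carbon of a carboxylic acid group, with O10 as its double-bonded oxygen and O7 as its hydroxyl oxygen. Here the atom that travels is O7, and it keeps its hydrogen on the way. C1-O7 breaks and O7-N12 forms. C9-N12 drops to a single bond and C1-C9 rises to a double bond. C1-O10 is drawn double on both sides of the arrow. The product has N12 bonded to the amino nitrogen, to O7 and to C9 by three single bonds. C9 keeps its hydroxyl group, and a double bond links C9 to C1 and another links C1 to O10. Neither side of the arrow carries a formal charge. At the transition state four of the five named atoms form a ring, and C1-O10, which changes only in its computed bond order, lies outside it.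

From electronic energy to free energy, the second reaction's barrier in kcal/mol reads 97.8 (electronic energy), 95.1 (zero-point energy added), 95.1 (enthalpy), 95.1 (free energy, harmonic, 1 atm), 95.0 (free energy, low modes after Grimme, 1 M).

Putting the four-membered ring of the one drawing next to the open chain of the other, one or more of the bonds that form or break in the first reaction end at a hydrogen atom, in the second reaction none does; both start from one molecule and end as one.

Both reactions are isomerisations as drawn: every atom that goes in comes out in the one product. In both, a single atom changes its partner while a hydroxyl group on carbon stays put. Both also end with a carbon that holds a double bond it lacked at the start. Beyond that the drawings part ways. The first reaction starts from a ring and ends without one, while the second reaction has no ring on either side. The travelling atom in the first reaction is a hydrogen moving between two bonded carbons; in the second reaction it is an oxygen moving between a carbon and a nitrogen that share a neighbour. A carbon-carbon bond breaks in the first reaction, while in the second reaction the one carbon-carbon bond stays and rises to a double bond. The first product carries formal charges and the second carries none. Nitrogen appears in the second reaction alone, with the amino group standing beside N12 on both sides of the arrow.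

Moving the standard state from 1 atm to 1 M leaves both free-energy barriers as they are: in each reaction one species goes in and one saddle point comes out. The low modes' treatment after Grimme moves the first reaction's barrier by about -0.2 and the second's by about 0.0 kcal/mol in the last step, apart from the standard state.

The two barriers lie within 1.0 kcal/mol of each other at both ends of the series, in electronic energy and in free energy (low modes after Grimme, 1 M). Zero-point energy gives -1.2, the step to enthalpy -0.1, the step to free energy +0.4 and the last step -0.2 kcal/mol to the first reaction's barrier less the second's: in sum -1.1 kcal/mol, from +0.1 kcal/mol in electronic energy to -1.0 kcal/mol in free energy (low modes after Grimme, 1 M); a plus raises the first reaction's barrier against the second's. The largest of the four parts is that of zero-point energy; among pairs of this kind computed alike in which one step leads at all, it is that step in 74 of every 100. Adding zero-point energy moves the first reaction's barrier by -3.9 and the second reaction's by -2.7 kcal/mol: the first reaction's step is the lower by 1.2 kcal/mol.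

In the oxygen ring, C2-H2 is the bond that breaks on the carbon carrying the methyl group, right beside O6. Above 2,500 cm-1 the first reaction has eight modes in the reactant and seven at the saddle point, the second four and four; in both the first count equals the number of bonds to hydrogen atoms; the first reaction has one such mode fewer at its saddle point and one bond to hydrogen that breaks, C2-H2; the second reaction has none fewer and none that breaks. The modes above 2,500 cm-1 move the first reaction's barrier by -5.0 and the second's by -0.1 kcal/mol: the first reaction's part is the lower by 4.9 kcal/mol; all other modes together move the first's by +1.1 and the second's by -2.6 kcal/mol.

In our pair the ring opening carries a hydrogen across two bonded carbons and the chain shift carries a hydroxyl oxygen across from carbon to nitrogen. The zero-point step is the lower where a hydrogen is among the atoms whose bonds form or break, as in 79 of 100 pairs of this kind. The modes above 2,500 cm-1 are the stretches of the bonds to hydrogen; in the first reaction the hydrogen whose bond breaks has no such stretch at the saddle point, and that stretch's zero-point energy comes off the barrier; the modes above 2,500 cm-1 put 4.9 kcal/mol between the two barriers, and all other modes together take back 3.7 kcal/mol of it.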